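Bonds to make in `C/[CH:8]=[CH:1]/[CH:9]=[CH:4]/C#N.N#C[C:2]#[CH:5]>>C[C@@H:8]1[CH:1]=[CH:9][C@H:4](C#N)[C:2](C#N)=[CH:5]1`: C8-C5 forms and C4-C2 forms. Bonds to break: none outright, every other change sits in a multiple bond. The first molecule is a six-carbon nitrile, a chain with two carbon-carbon double bonds joined by one single bond. Its double bonds C8-C1 and C9-C4 each drop to a single bond, and the single bond C1-C9 rises to a double bond. The second molecule is cyanoacetylene, a terminal alkyne with a cyano group on it, and its triple bond C5-C2 drops to a double bond. On the reacting atoms as drawn: C8 carries a methyl group and one hydrogen, C4 carries a cyano group and one hydrogen, C2 carries a cyano group, C5 carries one hydrogen. C1 and C9, the inner chain carbons, carry one hydrogen each. New in the product is a ring of six carbons, closed by the two new bonds, with two double bonds in it; C8 and C4 are now saturated ring carbons, and C2 and C5 are ring alkene carbons.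

As drawn, this reaction is a Diels-Alder reaction with an alkyne as the dienophile; a card (the numbers of one class's reactions, counted together) of that class is counted over 36 such reactions that we have computed ourselves; without exception they pair cyanoacetylene or dicyanoacetylene with a cyclopentadiene or a furan that bears one group, or with a 1,3-butadiene that bears one or two groups; each holds 10 to 11 non-hydrogen atoms in all. The setting: electronic energy, ωB97M-V/def2-TZVP//B3LYP-D3(BJ)/def2-SVP, the gas phase; a barrier is measured from the separated molecules. 17.5 kcal/mol is the card's median barrier, and 15.7 kcal/mol to 22.2 kcal/mol holds eight of ten of its barriers. With each member left out in turn, the median of the others misses its barrier by 2.0 kcal/mol on the mean and comes within two kcal/mol for 64% of them. For this reaction, left out of the count, the card says 17.4 kcal/mol. This reaction's calculated barrier is 23.1 kcal/mol. Held against the range that eight in ten of the card's barriers fill, this barrier lies over its upper end. The estimate missed by 5.7 kcal/mol, too low; that is larger than the card's mean error of 2.0 kcal/mol. The two forming bonds go by length on the card: the shorter of each reaction with the shorter ones, the longer with the longer; at the saddle point, the shorter forming bond (C8-C5 here) spans 1.97 Å to 2.21 Å over the card's middle eight tenths, is estimated at 2.07 Å and calculated at 2.08 Å; the longer forming bond (C4-C2 here) spans 2.37 Å to 2.76 Å over the card's middle eight tenths, is estimated at 2.50 Å and calculated at 2.56 Å.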